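`O=Cc1ccc([C:2]#[N+:8][S-:7])cc1.C[CH:4]=[CH2:9]>>C[C@H:4]1[S:7][N:8]=[C:2](c2ccc(C=O)cc2)[CH2:9]1`

`O=Cc1ccc([C:2]#[N+:8][S-:7])cc1.CO[CH:4]=[CH2:9]>>CO[C@@H:4]1[S:7][N:8]=[C:2](c2ccc(C=O)cc2)[CH2:9]1`

Each of the two reactions drawn here, read from left to right, is a 1,3-dipolar cycloaddition of a nitrile sulfide to an alkene.

The single change between the two structures is the group on C4 of the alkene: the methyl member carries a methyl group there, and the methoxy member carries a methoxy group, joined to C4 through its oxygen. The other reactant is the same molecule in both members. It is a benzene ring with a formyl group at one position and, para to that group, the nitrile sulfide unit. In this unit C2 is attached to the ring, N8 stands between C2 and S7, and the formal charges are plus on N8 and minus on S7. In the alkene of each member, C4 and C9 share the double bond; C9 is a methylene end, and C4 bears one hydrogen and the varied group.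

Two bonds form in both members: C2-C9 and S7-C4. No bond breaks outright. C9-C4 drops to a single bond, and C2-N8, drawn triple in the reactant, is drawn double in the product. The varied group sits directly on C4, an atom that gains a new bond. The formyl group stands further off, on the far side of the benzene ring.

Each product is a five-membered ring of one sulfur, one nitrogen and three carbons. In it, S7 is bonded to N8 and C4, and C9 links C2 to C4. C2 still carries the benzene ring, and C4 still carries the methyl or methoxy group.

One set of geometries, from the gas phase, serves both media; no lower barrier is named where the two lie within 1.0 kcal/mol; the barriers are told in electronic energy, all of them at B3LYP-D3(BJ)/def2-SVP; a barrier means, for both members, the height above the separated molecules.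

For the methyl member the barrier in the gas phase is 4.5 kcal/mol, for the methoxy member it is 3.3 kcal/mol, a gap of 1.2 kcal/mol with the methoxy member as the lower.

In a conductor-like polarizable continuum model of toluene, the methyl member has a barrier of 5.6 kcal/mol and the methoxy member one of 4.1 kcal/mol; the methoxy member's is the lower by 1.5 kcal/mol.

The barriers move by +1.1 kcal/mol for the methyl member and by +0.8 kcal/mol for the methoxy member between the gas phase and the conductor-like model of toluene; taken as the methoxy member's barrier less the methyl member's, the gap is -1.2 kcal/mol in the gas phase and -1.5 kcal/mol in the conductor-like model of toluene, a move of 0.3 kcal/mol.

Taking the counted pairs of the class together, 522 pairs of 364 reactions, barriers move by 1.5 kcal/mol in the median, gaps by 0.3 kcal/mol, each taken without its sign; in eight of ten pairs the gap moves by 0.6 kcal/mol at most; 284 of the pairs have a gap that is called in the gas phase: in the conductor-like model of toluene the order is kept in 258 of these, turned round in none and too close to call in 26; this pair is one of those counted.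

Should a further pair of this class come up, the gap in the conductor-like model of toluene is estimated as the gap in the gas phase, plus or minus 0.6 kcal/mol in eight cases of ten; against a gap's 0.3 kcal/mol, a barrier's own median move is 1.5 kcal/mol: twice as much or more; these numbers are on the change of medium alone, not on how true the continuum model is.

Here the gap moves by 0.3 kcal/mol and so lies within the 0.6 kcal/mol that eight of ten keep; the pair's order holds: the methoxy member has the lower barrier in the gas phase and in the conductor-like model of toluene.

How often such an estimate holds was counted on some computed cases of the class; for further cases it may hold less often.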